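`C[C:7]1=[C:8](F)[N:9](C)[C:4](=[O:5])[C:2]1=O`

A methyl group sits on N9, a fluorine on C8 and a methyl group on C7, and C4 and C2 are neighbouring carbonyl carbons in the step `C[C:7]1=[C:8](F)[N:9](C)[C:4](=[O:5])[C:2]1=O>>C[C:7](/[C:8](F)=[N:9]/C)=[C:2]=O.[C-:4]#[O+:5]`. The step drawn here, read from left to right, is a loss of carbon monoxide from a pyrrole-2,3-dione to an imidoylketene. The reactant `C[C:7]1=[C:8](F)[N:9](C)[C:4](=[O:5])[C:2]1=O` is one neutral molecule built on a five-membered ring of one nitrogen and four carbons. In that ring, C4 bears O5 and stands between N9 and C2, as the carbonyl carbon of an amide whose nitrogen is N9; C2 is a ketone carbon. The product side holds two molecules. One of them, `C/[N:9]=[C:8](\F)[C:7](C)=[C:2]=O`, is an open chain with N9 at one end of the drawn skeleton and the oxygen of C2 at the other. The second, `[C-:4]#[O+:5]`, is carbon monoxide and consists of C4 and O5. N9-C4 breaks and C4-C2 breaks, and these two cuts release C4 from the ring. No pair of atoms is bonded on the product side that was unbonded on the reactant side; what is new there is the multiplicity of bonds already present. N9-C8 rises to a double bond, which places the fluorine on a carbon doubly bonded to nitrogen. C2-C7 rises to a double bond, and C2 then carries two double bonds. C7-C8 drops to a single bond. C4-O5, double in the ring, is drawn as a triple bond in the product, with a formal negative charge on C4 and a formal positive charge on O5.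
The two reaction energies told here are taken between the separate, relaxed molecules of the two sides, as the product side's energy less the reactant side's; throughout this class one molecule becomes two; the level is B3LYP-D3(BJ)/def2-SVP in the gas phase, for geometries and harmonic frequencies too; each species counts as an ideal gas at 1 atm, 298.15 K. In electronic energy the reaction energy is 32.4 kcal/mol, in free energy 16.9 kcal/mol: this step's correction comes to -15.5 kcal/mol. By itself the entropy term is -12.7 kcal/mol: each of the two products has translation and rotation of its own, where the one reactant had a single share; zero-point energy and thermal enthalpy make up the other -2.8 kcal/mol of the correction. Class aside, over 8,144 computed steps in which one molecule becomes two, none larger than 24 non-hydrogen atoms, the median correction is -15.1 kcal/mol, four in five from -17.1 kcal/mol to -13.3 kcal/mol; without a class to go by, the estimate is the electronic reaction energy less 15.1 kcal/mol, give or take 2.0 kcal/mol. That margin comes from the steps counted, most of which lose a small molecule, and does not hold for every class: many steps that split a molecule take off about 18 kcal/mol. Among 226 counted steps of this class the median correction is -16.5 kcal/mol; -17.0 kcal/mol to -15.8 kcal/mol holds four in five; this step's own correction lies over that range. To estimate the reaction energy in free energy of a further step of this class, take 16.5 kcal/mol off its electronic reaction energy and allow 0.7 kcal/mol, as far as that range reaches from the median; both margins are on the correction between the two kinds of energy, neither on the level's own error. The coarser rule, worked on this step, gives 17.3 kcal/mol where the calculation has 16.9 kcal/mol: 0.4 kcal/mol apart, inside the coarser rule's margin of 2.0 kcal/mol. With the class's median instead, 32.4 kcal/mol less 16.5 kcal/mol makes 15.9 kcal/mol, 1.0 kcal/mol away from the computed 16.9 kcal/mol, outside the class's margin of 0.7 kcal/mol; here the coarser rule comes nearer. This step's electronic reaction energy is better taken from ωB97M-V/def2-TZVP, which on the same geometries gives +22.8 kcal/mol.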